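`COC(OC)[C:4](=[O:3])[CH:6]=[C:9]=[O:8].C[C:7]#[CH:10]>>COC(OC)[c:4]1[o:3][cH:10][c:7](C)[c:9](=[O:8])[cH:6]1`

`C1CCC([C:4]([CH:6]=[C:9]=[O:8])=[O:3])C1.C[C:7]#[CH:10]>>C[c:7]1[c:9](=[O:8])[cH:6][c:4](C2CCCC2)[o:3][cH:10]1`

The pair shown is made of two reactions of a single class: from left to right as drawn, a [4+2] cycloaddition of an alpha-oxoketene with an alkyne to a 4H-pyran-4-one each time.

Both reactions share their alkyne: each left-hand side holds the triple bond C10-C7, with a methyl group on C7 and a hydrogen on C10. Beside it, in the dimethoxymethyl member as in the cyclopentyl member, stands a chain in which the carbonyl carbon C4, double-bonded to O3, is joined to C6, and C6 is double-bonded to C9, which is double-bonded to O8. The right-hand side of each reaction is a single molecule with a six-membered ring of one oxygen and five carbons. Two bonds are new there in both members: O3-C10 and C9-C7. No connection between atoms is gone. O3-C4 and C6-C9 drop to single bonds, C4-C6 rises to a double bond, and the triple bond C10-C7 becomes a double bond. The one group that is changed stands on C4: a dimethoxymethyl group in the dimethoxymethyl member, a cyclopentyl group in the cyclopentyl member. On the left-hand side C4 is the carbonyl carbon of the chain; on the right-hand side it is the ring carbon bonded to O3 and C6. On both sides, then, the group sits on an atom whose bonds change, and its own atoms keep theirs.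

A reaction energy is, for both members, the difference between the separate, relaxed molecules of the two sides, left-hand side subtracted from right-hand side; two reaction energies within 1.0 kcal/mol of each other are too close to call; otherwise the more negative one is named as the lower; reactants and products keep the structures optimised at B3LYP-D3(BJ)/def2-SVP, where their harmonic frequencies are computed as well; the four reaction energies are computed at B3LYP-D3(BJ)/def2-SVP for the gas phase; the conditions behind a free energy are an ideal gas at 1 atm for each molecule, and 298.15 K; where two molecules become one, the free motion of two is traded for vibration in one, and the entropy so lost puts the reaction energy in free energy above the electronic one.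

The dimethoxymethyl member has a reaction energy of -59.9 kcal/mol in electronic energy, the cyclopentyl member one of -62.3 kcal/mol; the two differ by 2.4 kcal/mol, with the cyclopentyl member the lower.

The dimethoxymethyl member's reaction energy in free energy amounts to -41.7 kcal/mol, the cyclopentyl member's to -44.2 kcal/mol; the cyclopentyl member's reaction energy is the lower of the two, by 2.5 kcal/mol.

The difference, the cyclopentyl member's reaction energy less the dimethoxymethyl member's, is itself a reaction energy: that of a formal exchange, the cyclopentyl member's reaction run forwards and the dimethoxymethyl member's run backwards.

From electronic energy to free energy, +18.2 kcal/mol is the shift of the dimethoxymethyl member's reaction energy and +18.1 kcal/mol that of the cyclopentyl member's; the difference was -2.4 kcal/mol and becomes -2.5 kcal/mol: a change of 0.1 kcal/mol.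

The count for this class covers 333 pairs built from 229 reactions: a reaction energy shifts by 18.8 kcal/mol in the median, a difference by 0.5 kcal/mol (sizes only); eight in ten differences change by 1.1 kcal/mol at most; a lower member can be named in electronic energy in 217 pairs: in free energy the same member is lower in 201, the other in none, and the call is too close in 16; that count includes this pair.

Given a further pair from this class, take the difference as it stands in electronic energy and use that value in free energy: eight pairs out of ten stay within 1.1 kcal/mol; the ranking is kept in 201 of 217 ranked pairs; the 0.5 kcal/mol of a difference compares with 18.8 kcal/mol for a reaction energy on its own: at least double; the accuracy of the harmonic treatment is not what these counts test.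

This pair: a change of 0.1 kcal/mol in the difference, within the 1.1 kcal/mol that covers eight pairs in ten; in electronic energy as in free energy, the lower reaction energy belongs to the cyclopentyl member.

How often such an estimate holds was counted on some computed cases of the class; for further cases it may hold less often.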